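Start with what hangs on the reacting atoms, as drawn. In `C[C:9]#[N+:5][O-:1]` a methyl group sits on C9, and that is the one substituent in this small molecule. C9 is triple-bonded to N5, N5 carries the positive formal charge, and O1, bonded to N5, carries the negative one. So this is a three-atom chain with N5 in the middle and C9 and O1 at the ends.

The other molecule, `O=C1C=C(Cl)C(=O)[CH:4]=[CH:8]1`, is a chloroquinone: a six-membered ring of carbons with two carbonyl groups opposite each other and two ring double bonds. The reacting double bond is C4-C8, and each of its carbons carries one hydrogen. C4 is bonded to one carbonyl carbon and C8 to the other. The chlorine sits on the second ring double bond, on the carbon directly bonded to the carbonyl carbon next to C4. The remaining ring carbon has one hydrogen and is bonded to the carbonyl carbon next to C8.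

In one step, C9-C4 forms and O1-C8 forms, so the methyl-bearing end of the chain joins C4 and the oxygen end joins C8. C9-N5 drops to a double bond, C4-C8 drops to a single bond, and the formal charges on N5 and O1 are gone.

The product is `C[C:9]1=[N:5][O:1][C@H:8]2C(=O)C=C(Cl)C(=O)[C@@H:4]12`. Its five-membered ring runs C9, N5, O1, C8, C4 and back to C9, and it shares C4 and C8 with the six-membered ring. The methyl group stays on C9. C4 and C8 each keep their hydrogen and are drawn as stereocentres. Both carbonyl groups stay in the six-membered ring, and the chlorine stays on its double bond, still next to the carbonyl carbon on C4.

As drawn, this reaction is a 1,3-dipolar cycloaddition of a nitrile oxide to an alkene; a card of that class is counted over 54 such reactions that we have computed ourselves, each with a path that joins its two ends; all of them pair a nitrile oxide with a doubly activated cyclic alkene; the card was counted without this reaction, of which the same holds. The level is ωB97M-V/def2-TZVP//B3LYP-D3(BJ)/def2-SVP in the gas phase, the energies are electronic, and a barrier counts from the separated molecules. The card's barriers have a median of 7.4 kcal/mol, which is the card's estimate for this reaction; eight of ten lie between 5.1 kcal/mol and 12.6 kcal/mol. Tried on its own members, each left out in turn, the median of the others misses the calculated barrier by 2.3 kcal/mol on the mean; 56% of these estimates lie within two kcal/mol. This reaction's barrier from the calculation itself is 7.7 kcal/mol. That lies inside the span of the card's middle eight tenths. The estimate missed by 0.3 kcal/mol, too low; that is smaller than the card's mean error of 2.3 kcal/mol. At the saddle point, for C9-C4 eight of ten of the card's reactions have 2.11 Å to 2.24 Å; their median, the estimate, is 2.16 Å, and the calculation gives 2.15 Å, 0.01 Å from it; for O1-C8 eight of ten of the card's reactions have 2.20 Å to 2.38 Å; their median, the estimate, is 2.29 Å, and the calculation gives 2.21 Å, 0.08 Å from it. Which of the two forming bonds is the longer, the estimate has right: O1-C8. The saddle point is early, judged by how far the bond changes have come.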